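`COC(=O)[N-:3]/[N+:1](C)=[N:4]/C.CC[C:8]#[CH:9]>>CC[C:8]1=[CH:9][N:4](C)[N:1](C)[N:3]1C(=O)OC`

`COC(=O)[N-:3]/[N+:1](C)=[N:4]/C.COC[C:8]#[CH:9]>>COC[C:8]1=[CH:9][N:4](C)[N:1](C)[N:3]1C(=O)OC`

Each of the two reactions drawn here, read from left to right, is a 1,3-dipolar cycloaddition of an azimine to an alkyne.

The azimine is the same molecule in the ethyl member and the methoxymethyl member: a chain of three nitrogens, N3, N1 and N4. N3 carries the formal negative charge and a methoxycarbonyl group, N1 carries the formal positive charge and a methyl group, and N4, joined to N1 by a double bond, carries a second methyl group. The partner in each member is a terminal alkyne, whose triple bond C8-C9 has a hydrogen on C9. The bond changes are the same in both reactions. Two bonds form, N4-C9 and N3-C8, joining N3 to the substituted alkyne carbon C8 and N4 to the terminal carbon C9. No bond is drawn as breaking: N4-N1 drops to a single bond, and C8-C9 remains as a double bond in the ring. The one group that is changed sits on C8, an atom that takes a new bond: an ethyl group in the ethyl member, a methoxymethyl group in the methoxymethyl member. Each is joined to C8 through a methylene carbon, and the two differ at the next position along the chain, a methyl group in the one, a methoxy group in the other. The products are neutral rings of five atoms, C8, C9, N4, N1 and N3, with methyl groups on N1 and N4 and the methoxycarbonyl group on N3.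

The kind of energy and the medium stay the same throughout: electronic energy, in the gas phase; no structure is optimised anew for either level: the geometries are those of B3LYP-D3(BJ)/def2-SVP; for either member a barrier is the height above the separated molecules; which barrier is the lower is said only for gaps over 1.0 kcal/mol.

The ethyl member comes to a barrier of 12.0 kcal/mol at M06-2X/def2-TZVP, the methoxymethyl member to one of 9.7 kcal/mol; the methoxymethyl member's is the lower by 2.3 kcal/mol.

For the ethyl member the barrier at ωB97M-V/def2-TZVP is 11.6 kcal/mol, for the methoxymethyl member it is 9.3 kcal/mol; the gap is 2.3 kcal/mol, and the lower barrier is the methoxymethyl member's.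

Going from M06-2X/def2-TZVP to ωB97M-V/def2-TZVP, the barrier of the ethyl member moves by -0.4 kcal/mol, that of the methoxymethyl member by -0.4 kcal/mol: taken as the methoxymethyl member's barrier less the ethyl member's, the gap is -2.3 kcal/mol before the change and after, the same to the tenth.

Over 570 counted pairs, made of 377 reactions of this class, a single barrier moves by a median of 1.0 kcal/mol, the gap of a pair by a median of 0.4 kcal/mol, signs left aside; eight of ten gaps stay within 0.8 kcal/mol; the order that is called at M06-2X/def2-TZVP, in 402 pairs, stands at ωB97M-V/def2-TZVP in 358, is turned round in none and is too close to call in 44; the count takes in this pair too.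

As for a further pair of this class, the gap at M06-2X/def2-TZVP carries over to ωB97M-V/def2-TZVP as it is, within 0.8 kcal/mol in eight cases of ten; the barriers themselves move at least twice as far: 1.0 kcal/mol in the median against 0.4 kcal/mol; how true either level is lies outside these numbers.

With 0.0 kcal/mol, the move of this pair's gap lies within the allowance of 0.8 kcal/mol; and the order stands: the lower barrier is the methoxymethyl member's at M06-2X/def2-TZVP and at ωB97M-V/def2-TZVP.

How often such an estimate holds was counted on some computed cases of the class; for further cases it may hold less often.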